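`CC[C:8]([O:2][CH2:4][CH:9]=[CH2:1])=[S:7]>>CC[C:8](=[O:2])[S:7][CH2:1][CH:9]=[CH2:4]`

`CC(C)[C:8]([O:2][CH2:4][CH:9]=[CH2:1])=[S:7]>>CC(C)[C:8](=[O:2])[S:7][CH2:1][CH:9]=[CH2:4]`

The two reactions shown share their class: either one, taken from left to right as drawn, is a [3,3] rearrangement of an O-allylic thiono compound to the S-allylic thiolo compound, drawn as one step.

The single change between the two structures is the group on C8: the ethyl member has an ethyl group there, the isopropyl member an isopropyl group. On the left-hand side of each reaction, C8 carries a double bond to S7 and a single bond to O2, and O2 bears an allyl chain of C4, C9 and C1, with a double bond between C9 and C1. On the right-hand side, C8 carries a double bond to O2 and a single bond to S7, and S7 bears the allyl chain through C1, with a double bond between C4 and C9. For both members the right-hand side has the new S7-C1 bond, and the O2-C4 bond is gone. C8 is an atom whose bonds change, and on both sides the ethyl or isopropyl group sits directly on it.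

Reaction energies are ranked with their signs, the more negative being the lower, and not ranked at 1.0 kcal/mol or less apart; the structures of reactants and products were optimised once, at B3LYP-D3(BJ)/def2-SVP, and both levels use them; neither the kind of energy nor the medium changes: each number is an electronic reaction energy in the gas phase; either member's reaction energy is a difference between the reactant and the product, each at its lowest located minimum: right-hand side less left-hand side.

At B3LYP/def2-SVP the ethyl member shows a reaction energy of -12.0 kcal/mol, the isopropyl member one of -13.3 kcal/mol; the difference comes to 1.3 kcal/mol, and the lower value belongs to the isopropyl member.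

For the reaction energy at B3LYP-D3(BJ)/def2-SVP the calculation returns -12.4 kcal/mol for the ethyl member and -12.3 kcal/mol for the isopropyl member; neither is named as the lower, since 0.1 kcal/mol is too close to call.

Run the isopropyl member's reaction forwards and the ethyl member's backwards, on paper: the energy of that exchange is the isopropyl member's reaction energy less the ethyl member's.

On going from B3LYP/def2-SVP to B3LYP-D3(BJ)/def2-SVP the reaction energy of the ethyl member shifts by -0.4 kcal/mol, the one of the isopropyl member by +1.0 kcal/mol; the difference between the two changes by 1.4 kcal/mol, from -1.3 kcal/mol to +0.1 kcal/mol.

From 121 reactions of this class 143 pairs were formed and counted: signs aside, the median is 1.0 kcal/mol for a reaction energy's shift and 1.1 kcal/mol for a difference's change, and 2.0 kcal/mol bounds the change in eight pairs out of ten; of 73 pairs with a lower member at B3LYP/def2-SVP, that member is still the lower at B3LYP-D3(BJ)/def2-SVP in 40, the other one in 3, and the call is too close in 30; that count includes this pair.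

For one more pair from the class, take the difference as it stands at B3LYP/def2-SVP and use that value at B3LYP-D3(BJ)/def2-SVP: eight pairs out of ten stay within 2.0 kcal/mol; in 40 of the 73 ranked pairs the lower member stays the same; single reaction energies are shifted no more than differences in this class: 1.0 kcal/mol against 1.1 kcal/mol in the median; what is measured is the change of level, not the error of either level.

Held against that rule, this pair's difference changes by 1.4 kcal/mol, within the rule's 2.0 kcal/mol; the isopropyl member lies lower at B3LYP/def2-SVP, while at B3LYP-D3(BJ)/def2-SVP no lower member can be named.

How often such an estimate holds was counted on some computed cases of the class; for further cases it may hold less often.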